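Question: how high is the barrier for splitting `COC(=O)[C@H:9]1[CH2:4][C:8](=O)[N:2]1C` into `C=CC(=O)OC` and `CN=C=O`, and what does that figure depend on?

The reactant is a four-membered lactam. C9 carries the methyl ester group and is bonded to N2, which bears a methyl group. C8 is the ring carbonyl carbon, placed between N2 and the methylene C4. In the step C4-C8 breaks and C9-N2 breaks, C4-C9 rises to a double bond and N2-C8 rises to a double bond. In the transition state the ester carbonyl group is s-cis to the forming C4-C9 double bond.

The forecaster reasoned that two sigma bonds must be paid for while the new pi bonds are still incomplete, and it reasoned that the cyclic four-centre arrangement adds to the cost. It expected the opening of the small ring and the conjugating ester to give some relief. For the reaction energy the forecaster argued that the trade of sigma bonds for pi bonds would leave the products above the ring.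

On conventions, what follows is electronic energy at ωB97M-V/def2-TZVP on geometries from B3LYP-D3(BJ)/def2-SVP in the gas phase wherever nothing else is named, with each barrier counted from the reactant at its lowest located minimum. For the climb to the saddle point the calculation gives a barrier of 60.9 kcal/mol in electronic energy above the reactant at its lowest located minimum at ωB97M-V/def2-TZVP//B3LYP-D3(BJ)/def2-SVP in the gas phase. The blind forecast of 44.0 kcal/mol for the barrier in electronic energy above the reactant at its lowest located minimum at ωB97M-V/def2-TZVP//B3LYP-D3(BJ)/def2-SVP in the gas phase lies 16.9 kcal/mol under the calculated value. The two sides of the equation are separated by a 17.4 kcal/mol reaction energy in electronic energy between the separate, relaxed molecules of the two sides at ωB97M-V/def2-TZVP//B3LYP-D3(BJ)/def2-SVP in the gas phase. On this second quantity, the blind forecast of 14.0 kcal/mol for the reaction energy in electronic energy between the separate, relaxed molecules of the two sides at ωB97M-V/def2-TZVP//B3LYP-D3(BJ)/def2-SVP in the gas phase lies 3.4 kcal/mol under the calculated value.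

Now the kind of energy. With vibrational terms included, going from electronic energy to electronic energy with zero-point energy at B3LYP-D3(BJ)/def2-SVP in the gas phase lowers the barrier, counted from the reactant at its lowest located minimum, by 3.1 kcal/mol. One kind further, going from electronic energy to enthalpy at B3LYP-D3(BJ)/def2-SVP in the gas phase lowers the barrier, counted from the reactant at its lowest located minimum, by 2.7 kcal/mol. Then comes a barrier of 56.2 kcal/mol in free energy (harmonic, 1 atm) above the reactant at its lowest located minimum at ωB97M-V/def2-TZVP//B3LYP-D3(BJ)/def2-SVP in the gas phase. Treating the low modes differently leads to a barrier of 56.8 kcal/mol in free energy (low modes after Grimme, 1 atm) above the reactant at its lowest located minimum at ωB97M-V/def2-TZVP//B3LYP-D3(BJ)/def2-SVP in the gas phase. The standard state of a free energy for dissolved species is a fixed reference concentration of every species, in place of a fixed reference pressure. In that standard state the step has a barrier of 56.2 kcal/mol in free energy (harmonic, 1 M) above the reactant at its lowest located minimum at ωB97M-V/def2-TZVP//B3LYP-D3(BJ)/def2-SVP in the gas phase.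

Finally the level of theory: with the saddle point and the minima on both sides kept as optimised at B3LYP-D3(BJ)/def2-SVP, the barrier in electronic energy above the reactant at its lowest located minimum in the gas phase comes to 56.8 kcal/mol at B3LYP-D3(BJ)/def2-SVP, 61.2 kcal/mol at M06-2X/def2-TZVP, 62.5 kcal/mol at ωB97X-D/6-311+G(d,p), 66.9 kcal/mol at ωB97X-D/def2-SVP and 60.9 kcal/mol at ωB97M-V/def2-TZVP. Against the level of the geometry itself, going from B3LYP-D3(BJ)/def2-SVP to ωB97X-D/def2-SVP//B3LYP-D3(BJ)/def2-SVP, in electronic energy in the gas phase, raises the barrier, counted from the reactant at its lowest located minimum, by 10.0 kcal/mol.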